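Question: for the cycloaddition `CO[C:1]1=[CH:9][CH:5]=[CH:8]C1.N#C[C:7]#[CH:4]>>CO[C@@:1]12C[C@@H:8]([CH:5]=[CH:9]1)[C:7](C#N)=[CH:4]2`, how does the computed barrier differ among the levels applied to one set of optimised structures?

Answer. Start with the structures as drawn. The diene `CO[C:1]1=[CH:9][CH:5]=[CH:8]C1` is a five-membered carbon ring with two double bonds, C1-C9 and C5-C8, joined through the single bond C9-C5. C1 carries a methoxy group and is also bonded to the ring methylene carbon; C8, at the other end of the diene, carries a hydrogen and is bonded to the same methylene carbon. The alkyne `[CH:4]#[C:7]C#N` has a triple bond C4-C7. C7 bears the cyano group, and C4 bears only a hydrogen.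

The product `CO[C@:1]12[CH:9]=[CH:5][C@H:8](C1)[C:7](C#N)=[CH:4]2` tells which ends meet. The unsubstituted alkyne carbon C4 is joined to the methoxy-bearing C1, and the cyano-bearing C7 is joined to C8. Two bonds form: C1-C4 forms, and C8-C7 forms. Within the diene, C1-C9 drops to a single bond and C5-C8 drops to a single bond, while C9-C5 rises to a double bond. The alkyne bond C4-C7 is drawn as a double bond in the product. The methylene carbon ends up as a bridge between C1 and C8, so the product is bicyclic. At the saddle point the reacting atoms form a ring of six atoms.

The saddle point and the minima on both sides were optimised at B3LYP-D3(BJ)/def2-SVP in the gas phase; each other level is a single point on those structures. What is open is this: how high is the barrier at the level of the geometries, what does each of the other levels give for it, and what does each give for the reaction energy?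

As for the convention, barriers are counted from the separated molecules; unless something else is named they are given in electronic energy, in the gas phase, at B3LYP-D3(BJ)/def2-SVP. For this cycloaddition the calculation finds a barrier in electronic energy above the separated molecules at B3LYP-D3(BJ)/def2-SVP in the gas phase that comes to 11.2 kcal/mol. The single points come next, one after another. The first of them yields a barrier in electronic energy above the separated molecules at M06-2X/def2-TZVP//B3LYP-D3(BJ)/def2-SVP in the gas phase that comes to 16.0 kcal/mol. Next stands a barrier in electronic energy above the separated molecules at PBE0-D3(BJ)/def2-TZVP//B3LYP-D3(BJ)/def2-SVP in the gas phase that comes to 10.2 kcal/mol. Then comes a barrier in electronic energy above the separated molecules at ωB97M-V/def2-TZVP//B3LYP-D3(BJ)/def2-SVP in the gas phase that comes to 15.9 kcal/mol. The list of barriers closes with a barrier in electronic energy above the separated molecules at ωB97X-D/def2-TZVP//B3LYP-D3(BJ)/def2-SVP in the gas phase that comes to 17.8 kcal/mol.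

Now the reaction energies, in the same order. The cycloaddition has a -33.7 kcal/mol reaction energy in electronic energy between the separate, relaxed molecules of the two sides at B3LYP-D3(BJ)/def2-SVP in the gas phase. The single points give a -32.3 kcal/mol reaction energy in electronic energy between the separate, relaxed molecules of the two sides at M06-2X/def2-TZVP//B3LYP-D3(BJ)/def2-SVP in the gas phase and a -39.6 kcal/mol reaction energy in electronic energy between the separate, relaxed molecules of the two sides at PBE0-D3(BJ)/def2-TZVP//B3LYP-D3(BJ)/def2-SVP in the gas phase. The two others give a -36.8 kcal/mol reaction energy in electronic energy between the separate, relaxed molecules of the two sides at ωB97M-V/def2-TZVP//B3LYP-D3(BJ)/def2-SVP in the gas phase and a -34.9 kcal/mol reaction energy in electronic energy between the separate, relaxed molecules of the two sides at ωB97X-D/def2-TZVP//B3LYP-D3(BJ)/def2-SVP in the gas phase.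

Finally the shifts of the barrier. Going from B3LYP-D3(BJ)/def2-SVP to M06-2X/def2-TZVP//B3LYP-D3(BJ)/def2-SVP, in electronic energy in the gas phase, raises the barrier, counted from the separated molecules, by 4.9 kcal/mol. Going from B3LYP-D3(BJ)/def2-SVP to PBE0-D3(BJ)/def2-TZVP//B3LYP-D3(BJ)/def2-SVP, in electronic energy in the gas phase, moves the barrier, counted from the separated molecules, by 0.9 kcal/mol, which counts as about the same. Going from B3LYP-D3(BJ)/def2-SVP to ωB97M-V/def2-TZVP//B3LYP-D3(BJ)/def2-SVP, in electronic energy in the gas phase, raises the barrier, counted from the separated molecules, by 4.8 kcal/mol. Going from B3LYP-D3(BJ)/def2-SVP to ωB97X-D/def2-TZVP//B3LYP-D3(BJ)/def2-SVP, in electronic energy in the gas phase, raises the barrier, counted from the separated molecules, by 6.6 kcal/mol.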